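I start with what is drawn. The reactant is `[CH2:9]=[CH:7][CH2:2][S:1][C:8](=[CH2:4])c1ccc(F)cc1`. S1 links two carbon pieces. On one side sits C8, which carries the fluorophenyl ring and a double bond to the methylene C4. On the other side sits the allyl chain, running from C2 through C7 to the terminal methylene C9. The fluorine stands on the ring, opposite the carbon that holds C8.

Now the bonds. C4-C9 forms. S1-C2 breaks. C8-S1 rises to a double bond, and C2-C7 rises to a double bond. C4-C8 drops to a single bond, and C7-C9 drops to a single bond. The product is `[CH2:2]=[CH:7][CH2:9][CH2:4][C:8](=[S:1])c1ccc(F)cc1`. The reacting atoms S1, C2, C7, C9, C4 and C8 form a ring of six atoms at the transition state, in the chair shape.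

How high is the climb? The forecaster reasoned that sulfur gives a weaker leaving bond than oxygen would. It reasoned that the climb should therefore lie below that of the oxygen analogue. The aryl group was expected to steady the reactant somewhat, and the forecaster thought that it would steady the transition state as well. The fluorine was expected to matter hardly at all.

What of the reaction energy? The forecaster argued that a carbon-sulfur double bond would pay back less than a carbonyl group. It reasoned that the reactant would give up a conjugated unit, while the product's thioketone should recover some conjugation with the ring. Swapping a carbon-sulfur single bond for a carbon-carbon single bond should help. The forecaster concluded that the step would release some energy.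

I need a convention before any energy: the level is ωB97M-V/def2-TZVP//B3LYP-D3(BJ)/def2-SVP in the gas phase and the energies are given in electronic energy, unless something else is named; a barrier is counted from the reactant at its lowest located minimum. With that fixed, the saddle point has a barrier of 25.8 kcal/mol in electronic energy above the reactant at its lowest located minimum at ωB97M-V/def2-TZVP//B3LYP-D3(BJ)/def2-SVP in the gas phase. On the height of the climb, the blind forecast of 27.0 kcal/mol for the barrier in electronic energy above the reactant at its lowest located minimum at ωB97M-V/def2-TZVP//B3LYP-D3(BJ)/def2-SVP in the gas phase came out 1.2 kcal/mol too high, which counts as a hit. The blind forecast of -6.0 kcal/mol for the reaction energy in electronic energy between the separate, relaxed molecules of the two sides at ωB97M-V/def2-TZVP//B3LYP-D3(BJ)/def2-SVP in the gas phase came out 3.2 kcal/mol too low.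

Next I change the kind of energy, one rung per move. With vibrations at rest, going from electronic energy to electronic energy with zero-point energy at B3LYP-D3(BJ)/def2-SVP in the gas phase moves the barrier, counted from the reactant at its lowest located minimum, by 0.1 kcal/mol, which counts as about the same. Then the thermal terms: going from electronic energy to enthalpy at B3LYP-D3(BJ)/def2-SVP in the gas phase moves the barrier, counted from the reactant at its lowest located minimum, by 0.7 kcal/mol, which counts as about the same. The harmonic free energy comes next, as a barrier of 26.7 kcal/mol in free energy (harmonic, 1 atm) above the reactant at its lowest located minimum at ωB97M-V/def2-TZVP//B3LYP-D3(BJ)/def2-SVP in the gas phase. Treating the low modes differently, I get a barrier of 26.5 kcal/mol in free energy (low modes after Grimme, 1 atm) above the reactant at its lowest located minimum at ωB97M-V/def2-TZVP//B3LYP-D3(BJ)/def2-SVP in the gas phase.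

The standard state of a free energy for dissolved species is a fixed concentration of one mole per litre for every species, in place of a fixed gas pressure. Here that gives a barrier of 26.5 kcal/mol in free energy (low modes after Grimme, 1 M) above the reactant at its lowest located minimum at ωB97M-V/def2-TZVP//B3LYP-D3(BJ)/def2-SVP in the gas phase.

Last, the starting point of the count. Counting from the end of the path itself, I find a barrier of 25.8 kcal/mol in electronic energy above the minimum at the reactant end of the path at ωB97M-V/def2-TZVP//B3LYP-D3(BJ)/def2-SVP in the gas phase.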